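Start with the groups you can read off the drawing, `CO[c:8]1o[cH:2][cH:3][cH:7]1.N#C/[CH:4]=[CH:5]/Cl>>CO[C@@:8]12O[C@@H:2]([CH:3]=[CH:7]1)[C@H:5](Cl)[C@H:4]2C#N`: a methoxy group sits on C8, a ring oxygen joins C8 to C2, a cyano group sits on C4 and a chlorine on C5. The step drawn here, read from left to right, is a Diels-Alder reaction. What are the two molecules on the left? One is a furan, a ring of five atoms with C8, C7, C3 and C2 as its carbons; C8 has no hydrogen, and each of the other three carries one. The other is an open-chain alkene, with C4 and C5 as its doubly bonded carbons, each bearing one hydrogen beside its substituent. And on the right? You have a single bicyclic molecule: a ring of six carbons, C8, C4, C5, C2, C3 and C7, spanned by the oxygen between C8 and C2. Which bonds are new there? C8-C4 and C2-C5 form. Is any bond gone? None is, as drawn. C4-C5 drops to a single bond, and so do C8-C7 and C3-C2, while C7-C3 rises to a double bond. C8, C4, C5 and C2 are drawn as stereocentres in the product.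

The energies are electronic, in the gas phase; both levels are run on one set of geometries, from B3LYP-D3(BJ)/def2-SVP; by reaction energy is meant the difference between the separate, relaxed molecules of the two sides. At B3LYP/def2-SVP this step's reaction energy is -3.2 kcal/mol; at B3LYP-D3(BJ)/def2-SVP it is -12.3 kcal/mol: the reaction energy shifts by -9.1 kcal/mol. Within the class, over 4,069 counted steps, the median shift is -9.3 kcal/mol and eight of ten fall between -11.3 kcal/mol and -7.7 kcal/mol; this step is among those counted and lies inside that span. For a further step of this class, take 9.3 kcal/mol off the value at B3LYP/def2-SVP, and the result estimates its reaction energy at B3LYP-D3(BJ)/def2-SVP, usually to within 2.0 kcal/mol (how far the span above reaches from its median); the margin is on the shift between the two levels alone, not on how accurate either level is. For this step the rule yields -3.2 kcal/mol less 9.3 kcal/mol, that is -12.5 kcal/mol; at B3LYP-D3(BJ)/def2-SVP the calculation gives -12.3 kcal/mol, 0.2 kcal/mol away, inside the margin.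

How often such an estimate holds was counted on some computed cases of the class; for further cases it may hold less often.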